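Two partners meet in this case, and the groups on and beside their reacting atoms can be read straight from the drawing: `CC(=O)/[CH:5]=[N+:6](/C)[O-:2].CN(C)C(=O)[C:4]#[CH:9]>>CC(=O)[C@H:5]1[N:6](C)[O:2][CH:9]=[C:4]1C(=O)N(C)C`. On the nitrone, C5 carries a hydrogen and an acetyl group and is double-bonded to N6. N6 carries a methyl group and O2, and the drawing places a formal positive charge on N6 and a formal negative charge on O2. On the alkyne, C4 carries the dimethylamide group and is triple-bonded to C9, which carries a hydrogen. As drawn, from left to right, this step is a 1,3-dipolar cycloaddition of a nitrone to an alkyne.

Two bonds form: C5-C4 and O2-C9. The pairing as drawn joins the acetyl-bearing C5 to the amide-bearing C4, and O2 to the hydrogen-bearing C9. C5-N6 drops to a single bond, and C4-C9, triple on the left of the arrow, stands double on the right. The drawn product holds a ring of five atoms, made up of C5, N6, O2, C9 and C4, and the formal charges are gone. N6 keeps its methyl group and C5 keeps its acetyl group and its hydrogen, while the dimethylamide group stays on C4. What the drawing leaves open is where on the path the transition state lies and how high the barrier stands.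

What follows is electronic energy at B3LYP-D3(BJ)/def2-SVP in the gas phase, with each barrier counted from the complex of the two partners, wherever nothing else is named. Bond orders are Wiberg bond orders in the IAO basis and charges are IAO charges.

Where, then, does the transition state lie? The transition state is reached at 43% of the stretch of the path in which the bonds change. The two bonds to look at in that structure are C5-C4 and O2-C9, and there once 43% of the stretch of the path in which the bonds change lies behind, the electronic energy at B3LYP-D3(BJ)/def2-SVP in the gas phase has come to 17.3 kcal/mol above the complex of the two partners; C5-C4 measures 2.24 Å (bond order 0.29), O2-C9 measures 1.96 Å (0.40).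

How high is the barrier? The calculation gives a barrier that comes to 17.3 kcal/mol in electronic energy above the complex of the two partners at B3LYP-D3(BJ)/def2-SVP in the gas phase. Right beside it stands a barrier that comes to 17.5 kcal/mol in electronic energy above the complex of the two partners at ωB97M-V/def2-TZVP//B3LYP-D3(BJ)/def2-SVP in the gas phase.

Is the transition state early or late by the bond orders of C5-C4 and O2-C9? Early or late is judged here by the bond orders: on average the two forming bonds have come 33% of their way at the transition state (early under 40%, late over 60%), which makes it early; the place on the way, in per cent of the stretch, is a second measure. The path runs in one stage.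

Then C5-C4 and O2-C9 are the bonds to read once more: once 75% of the stretch of the path in which the bonds change lies behind, the electronic energy at B3LYP-D3(BJ)/def2-SVP in the gas phase has come to 2.9 kcal/mol below the complex of the two partners; C5-C4 measures 1.85 Å (bond order 0.72), O2-C9 measures 1.59 Å (0.85). The path goes on beyond the point at 75% of that stretch: the energy there is still 32.4 kcal/mol above the minimum at the product end of the path. The step as drawn carries a reaction energy of -35.3 kcal/mol in electronic energy between the minima at the two ends of the path at B3LYP-D3(BJ)/def2-SVP in the gas phase.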